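Which bonds change when the aryl radical in this molecule meets its allyl group, and how high is the barrier?

Look at the groups around the reacting atoms in the drawing: `C1Cc2c([C@H]1NCC#C)cccc2OCCc1c(ccc(N(C[CH:7]=[CH2:9])C(=O)CO)[c:4]1)Cl>>[c:4]12c(ccc(c2CCOc2cccc3c2CC[C@@H]3NCC#C)Cl)N(C[CH:7][CH2:9]1)C(=O)CO`. C4 is the ring carbon that carries the unpaired electron. One of its ring neighbours bears a nitrogen, and the other bears the two-carbon chain to the ether oxygen. A chlorine sits on the next ring carbon along from that chain. The nitrogen carries a hydroxyacetyl group and an allyl group. In the allyl group, a methylene is bonded to C7, and C7 is double-bonded to the terminal C9.

The step is a closure of a six-membered ring by an aryl radical at an allyl group.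

Now compare the two sides of the drawing. C9-C4 forms, C7-C9 becomes single, and C7 carries the unpaired electron in the product. Two questions are open. How close do C4 and C9 stand at the saddle point, and how far has C7-C9 stretched there?

The allyl group has a C7-C9 length of 1.32 Å at the path's start. The calculation places C9-C4 at 2.34 Å in the transition structure, beside a C7-C9 length of 1.34 Å in the transition structure. The closed ring has C9-C4 at 1.52 Å at the end of the path, with C7-C9 of length 1.49 Å at the path's end.

How high is the climb to that transition state, and where does the step come out? For the energies, numbers mean gas-phase free energy (low modes treated after Grimme, 1 atm and 298 K), measured from the starting minimum. The neural network potential OrbMol v2 yielded both energies and geometries. The climb comes out as a 4.0 kcal/mol barrier. The ring closure has a reaction energy that comes to -35.8 kcal/mol from start to end of the path. A single initial conformer underlies the barrier. The potential was built to copy ωB97M-V with def2-TZVPD.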